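`C/[N:9]=[C:8](N)/[C:5](C)=[C:7](/C)N`

I start with the ring of four reacting atoms at the saddle point, N9, C8, C5 and C7, in this step: `C/[N:9]=[C:8](N)/[C:5](C)=[C:7](/C)N>>C[N:9]1[C:8](N)=[C:5](C)[C:7]1(C)N`. I read the left side along the chain. N9 carries a methyl group and is doubly bonded to C8. C8 carries an amino group and is singly bonded to C5. C5 carries a methyl group and is doubly bonded to C7. C7 carries a methyl group and an amino group.

Now the right side. C7-N9 is a new bond. That closes a four-membered ring as drawn. C5-C7 drops to a single bond. C8-C5 rises to a double bond. C8-N9 drops to a single bond. One bond forms and none breaks. That settles the bookkeeping.

The structures give me bonds, but energies have to come from a calculation. I fix the geometry next. The saddle point and the minima on both sides were optimised at B3LYP-D3(BJ)/def2-SVP in gas phase. The three other levels are single points on those geometries. Three questions are open. What does going to each other level do to the barrier? How high is the barrier at each level? What reaction energy comes with each level?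

I need a convention before any energy. Here it is: barriers are counted from the minimum at the reactant end of the path; unless something else is named they are given in electronic energy, in the gas phase, at B3LYP-D3(BJ)/def2-SVP.

Shifts come first. I begin with the dispersion term. At B3LYP-D3(BJ)/def2-SVP, in electronic energy, the D3(BJ) dispersion term moves the barrier, counted from the minimum at the reactant end of the path, by 0.3 kcal/mol, which counts as about the same. Now I go to the next level, with its own functional and basis set. Set against B3LYP-D3(BJ)/def2-SVP, M06-2X/def2-TZVP//B3LYP-D3(BJ)/def2-SVP raises the barrier, counted from the minimum at the reactant end of the path, by 2.3 kcal/mol, both in electronic energy in the gas phase. Then I take the remaining level. Set against B3LYP-D3(BJ)/def2-SVP, ωB97M-V/def2-TZVP//B3LYP-D3(BJ)/def2-SVP moves the barrier, counted from the minimum at the reactant end of the path, by 0.1 kcal/mol, which counts as about the same, both in electronic energy in the gas phase.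

Now the barriers themselves, in the same order. I begin at the geometry's own level. In the calculation I find a barrier of 46.5 kcal/mol in electronic energy above the minimum at the reactant end of the path at B3LYP-D3(BJ)/def2-SVP in the gas phase. Beside it I write a barrier of 46.8 kcal/mol in electronic energy above the minimum at the reactant end of the path at B3LYP/def2-SVP//B3LYP-D3(BJ)/def2-SVP in the gas phase. Next comes a barrier of 48.8 kcal/mol in electronic energy above the minimum at the reactant end of the path at M06-2X/def2-TZVP//B3LYP-D3(BJ)/def2-SVP in the gas phase. I finish this list with a barrier of 46.3 kcal/mol in electronic energy above the minimum at the reactant end of the path at ωB97M-V/def2-TZVP//B3LYP-D3(BJ)/def2-SVP in the gas phase.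

That leaves the two ends of the path, with the four-membered ring closed on the right. I take the same order again. I begin with a reaction energy in electronic energy between the minima at the two ends of the path at B3LYP-D3(BJ)/def2-SVP in the gas phase that comes to 27.8 kcal/mol. Beside it I write a reaction energy in electronic energy between the minima at the two ends of the path at B3LYP/def2-SVP//B3LYP-D3(BJ)/def2-SVP in the gas phase that comes to 27.8 kcal/mol. Next comes a reaction energy in electronic energy between the minima at the two ends of the path at M06-2X/def2-TZVP//B3LYP-D3(BJ)/def2-SVP in the gas phase that comes to 24.5 kcal/mol. I close with a reaction energy in electronic energy between the minima at the two ends of the path at ωB97M-V/def2-TZVP//B3LYP-D3(BJ)/def2-SVP in the gas phase that comes to 23.1 kcal/mol.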